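A: Start with the two molecules as drawn, `C[C@H:3]1[CH:9]=[C:1](c2ccncc2)[CH2:6][S:5]1(=O)=O` and `C[C@H]1C=C(C2CCC2)CS1(=O)=O`. Each is a five-membered ring of four carbons and one sulfur, and the sulfur carries two oxygens.

B: What sits on the atoms that react?

A: C3 carries a methyl group and a hydrogen, and it is bonded to S5. C6 is a plain methylene, also bonded to S5. C9 carries a hydrogen and is doubly bonded to C1. C1 carries the group that varies: 4-pyridyl in one member, cyclobutyl in the other.

B: And which bonds have to change?

A: C3-S5 breaks and C6-S5 breaks, and sulfur dioxide leaves. C3-C9 rises to a double bond, C1-C6 rises to a double bond, and C9-C1 drops to a single bond. The product is a diene with the varied group on C1.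

B: So the group stands on neither carbon that loses its bond to sulfur?

A: Right. It stands on C1, next to C6 and C9. C1 is double-bonded on both sides of the reaction, to C9 in the ring and to C6 in the diene.

B: What would one expect from the structures alone?

A: The forecaster reasoned that C1 would take on the character of a central diene carbon at the transition state. It expected the 4-pyridyl ring to overlap with this developing pi system and to take up density spreading onto C1. A saturated cyclobutyl ring would offer only a weak interaction. The forecaster judged that the 4-pyridyl group should stabilise the transition state somewhat more than the reactant alkene. The forecaster reasoned that this ring would already be conjugated in the reactant, and it expected the 4-pyridyl member to have the lower barrier by a small but real margin.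

B: Now the energies.

A: What follows is electronic energy at ωB97M-V/def2-TZVP on geometries from B3LYP-D3(BJ)/def2-SVP in the gas phase wherever nothing else is named, with each barrier counted from the reactant at its lowest located minimum. On the two barriers, the blind forecast that the 4-pyridyl member would have the lower barrier holds: the barrier in electronic energy above the reactant at its lowest located minimum at ωB97M-V/def2-TZVP//B3LYP-D3(BJ)/def2-SVP in the gas phase for the cyclobutyl member, 34.5 kcal/mol, is higher than that for the 4-pyridyl member, 32.5 kcal/mol. The blind forecast of 1.3 kcal/mol for the gap by which the 4-pyridyl member would lie below the other, both barriers taken in electronic energy above the reactant at its lowest located minimum at ωB97M-V/def2-TZVP//B3LYP-D3(BJ)/def2-SVP in the gas phase, came out 0.7 kcal/mol too small, which counts as a hit.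

B: And the effect of the swap, stated plainly?

A: In the calculation, the barrier in electronic energy above the reactant at its lowest located minimum at ωB97M-V/def2-TZVP//B3LYP-D3(BJ)/def2-SVP in the gas phase of the 4-pyridyl member lies 2.0 kcal/mol below that of the cyclobutyl member.

B: Now the two transition states. What can be set side by side?

A: By bond order is meant the Wiberg bond order in the IAO basis, by charge the IAO charge, at B3LYP-D3(BJ)/def2-SVP. The two members are about the same in the share of its change in bond order that C3-S5 has made, the share of its change in bond order that C6-S5 has made, the charge on C3, the charge on C6 and the charge on S5, all at the transition state.

B: And inside the cyclobutyl member?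

A: At the transition state of the cyclobutyl member, C3-S5 is further along than C6-S5.

B: Where on the path does each transition state stand?

A: The transition state is central in both members.

B: Where does the step end?

A: The reaction energy in electronic energy between the separate, relaxed molecules of the two sides at ωB97M-V/def2-TZVP//B3LYP-D3(BJ)/def2-SVP in the gas phase for the cyclobutyl member, 18.8 kcal/mol, is higher than that for the 4-pyridyl member, 17.7 kcal/mol.

B: And the two barriers at the level of the geometries?

A: The barrier in electronic energy above the reactant at its lowest located minimum at B3LYP-D3(BJ)/def2-SVP in the gas phase for the cyclobutyl member, 19.7 kcal/mol, and that for the 4-pyridyl member, 19.9 kcal/mol, are about the same.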